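`N#CC[S@:2]([S:7][CH3:6])=[O:8]>>[CH2:6]=[S:7].N#CC[S:2][OH:8]`

`Brc1ccc([S@:2]([S:7][CH3:6])=[O:8])cc1>>[CH2:6]=[S:7].Brc1ccc([S:2][OH:8])cc1`

The pair shown is made of two reactions of a single class: from left to right as drawn, a syn elimination of a thiosulfinate over five centres, giving a thiocarbonyl compound and a sulfenic acid each time.

Note to self: the single change between the two structures is the group on S2, cyanomethyl in the cyanomethyl member and 4-bromophenyl in the 4-bromophenyl member. Left-hand side of each: one molecule, a thiosulfinate. S2 carries that group, O8 and S7, and S7 in turn carries the methyl carbon C6, with H6 one of its hydrogens. Right-hand side of each: two molecules. One is the thiocarbonyl compound, which holds C6 and S7 and is identical for both members. The other is the sulfenic acid, where S2 carries the group and O8, and O8 carries the former H6. Bond changes, told once for both members: H6-O8 is the new bond; H6-C6 and S7-S2 are lost. As drawn, C6-S7 rises to a double bond and S2-O8 drops to a single bond. Where the group sits: directly on S2, on both sides, and S2 is an atom whose bonds change. In the cyanomethyl member a methylene carbon joins S2, and that carbon bears the cyano group. In the 4-bromophenyl member a ring carbon joins S2, and the bromine stands para to it.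

The same structures, those optimised in the gas phase, are used in both media; either member's reaction energy is a difference between the separate, relaxed molecules of the two sides: right-hand side less left-hand side; lower means more negative or less positive, and a lower member is named only where the two differ by more than 1.0 kcal/mol; the four reaction energies are electronic energies, computed at B3LYP-D3(BJ)/def2-SVP.

For the reaction energy in the gas phase the calculation returns 19.6 kcal/mol for the cyanomethyl member and 20.7 kcal/mol for the 4-bromophenyl member, so that the cyanomethyl member lies 1.1 kcal/mol lower.

In a conductor-like polarizable continuum model of toluene the reaction energy of the cyanomethyl member is 18.6 kcal/mol and that of the 4-bromophenyl member 19.5 kcal/mol; the two differ by 0.9 kcal/mol: too close to call.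

Subtracting the cyanomethyl member's reaction energy from the 4-bromophenyl member's gives the energy of a formal exchange: the 4-bromophenyl member's reaction forwards, the cyanomethyl member's backwards.

Putting the conductor-like model of toluene in place of the gas phase shifts the cyanomethyl member's reaction energy by -1.0 kcal/mol and the 4-bromophenyl member's by -1.2 kcal/mol; the difference was +1.1 kcal/mol and becomes +0.9 kcal/mol: a change of 0.2 kcal/mol.

The count for this class covers 64 pairs built from 51 reactions: a pair's difference changes by a median of 0.2 kcal/mol, against 1.2 kcal/mol for a reaction energy alone, both as sizes; in eight pairs out of ten the change is 0.7 kcal/mol or less; a lower member is named in the gas phase in 52 pairs; in the conductor-like model of toluene that member stays lower in 49, gives way in none, and the call is too close in 3; that count includes this pair.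

In the case of one more pair from this class, no correction is applied: the difference in the gas phase is taken over in the conductor-like model of toluene, and eight times out of ten that misses by 0.7 kcal/mol or less; of the 52 ranked pairs the ranking survives in 49; the 0.2 kcal/mol of a difference compares with 1.2 kcal/mol for a reaction energy on its own: at least double; agreement between the two settings is counted; the accuracy of the continuum model is a separate matter.

In this pair the difference changes by 0.2 kcal/mol, within the rule's 0.7 kcal/mol; and a ranking is possible in the gas phase (the cyanomethyl member lower) but not in the conductor-like model of toluene.

How often such an estimate holds was counted on some computed cases of the class; for further cases it may hold less often.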